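The ring in which the bonds change has six atoms at the transition state, and `c1ccc(-[c:3]2[cH:5][cH:2]o[cH:7]2)cc1.FC[CH:1]=[O:6]>>FC[C@H:1]1[C@@H:2]2O[C@@H:7]([C:3](c3ccccc3)=[CH:5]2)[O:6]1` lays them out: C1, C2, C5, C3, C7, O6, in that order around, endo in both members. C2-C1 forms and C7-O6 forms, two new bonds that tie the aldehyde's C1 and O6 to the furan's C2 and C7. Inside the furan, C5-C3 rises to a double bond, while C2-C5 and C3-C7 drop to single bonds; C1-O6 drops to a single bond as well. The phenyl group stays on C3.

Now the second member: `c1ccc(-[c:3]2[cH:5][cH:2]o[cH:7]2)cc1.FC(F)C[CH:1]=[O:6]>>FC(F)C[C@H:1]1[C@@H:2]2O[C@@H:7]([C:3](c3ccccc3)=[CH:5]2)[O:6]1`. The furan is identical, and so is the carbonyl end. What differs is one group on the aldehyde: in the fluoro member the carbon attached to C1 carries a fluorine, and in the difluoromethyl member that carbon carries a difluoromethyl group in its place. So the change sits on the atom next to C1, and C1 gains a bond. Nothing on the furan side is touched.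

Open questions for myself: what happens to the barrier? Does C2-C1, the new bond at the changed end, look different at the saddle point? What about C7-O6, one atom further along the aldehyde? Does the energy of the whole step move?

Here the level is ωB97M-V/def2-TZVP//B3LYP-D3(BJ)/def2-SVP in the gas phase, energies are told in electronic energy and a barrier is measured from the separated molecules, save where something else is named. Setting the two members side by side, going from the fluoro member to the difluoromethyl member raises the barrier in electronic energy above the separated molecules at ωB97M-V/def2-TZVP//B3LYP-D3(BJ)/def2-SVP in the gas phase by 3.2 kcal/mol, from 19.4 kcal/mol to 22.6 kcal/mol.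

On to the saddle points, one bond at a time. The bond orders are of Wiberg's kind, in the IAO basis, at B3LYP-D3(BJ)/def2-SVP. Take C2-C1 and then C7-O6, with the share of bond change and the evenness of the two bonds alongside: the two members are about the same in the C2-C1 distance, the C7-O6 distance, the mean share of their change in bond order that the two forming bonds have made and the synchronicity, all at the transition state. Inside the difluoromethyl member, at the transition state of the difluoromethyl member, C7-O6 is less advanced than C2-C1. As for the place of the saddle point on the path, the transition state is central in both members.

And where does the step end? The reaction energy in electronic energy between the separate, relaxed molecules of the two sides at ωB97M-V/def2-TZVP//B3LYP-D3(BJ)/def2-SVP in the gas phase for the fluoro member, -2.9 kcal/mol, and that for the difluoromethyl member, -2.6 kcal/mol, are about the same.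

Last question for later: how far does the effect hang on the level? The barrier in electronic energy above the separated molecules at B3LYP-D3(BJ)/def2-SVP in the gas phase for the difluoromethyl member, 19.9 kcal/mol, is higher than that for the fluoro member, 17.4 kcal/mol.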